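Which bonds have to be made and broken in `CS[C@@H]1[C@@H](C)[C@H:9]2[N:8]=[N:3][C@@H:4]1[CH:5]=[N:7]2>>CS[C@@H]1[C@@H](C)[CH:9]=[N:7][CH:5]=[CH:4]1.[N:3]#[N:8]`? Two have to break, C4-N3 and N8-C9, and no new bond joins atoms that were apart. The step drawn here, read from left to right, is a retro-Diels-Alder loss of dinitrogen from the bicyclic adduct of an azine and an alkene. Now read the drawing further. N3 and N8 form a bridge from C4 to C9, and they leave as dinitrogen. The six-membered ring that stays holds C4, C5, N7, C9 and the two carbons that carry the methyl group and the methylthio group. In that ring C4-C5 rises to a double bond, C9-N7 rises to a double bond, and N7-C5 drops to a single bond, while in the leaving bridge N3-N8 rises to a triple bond.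

Where do the geometries come from? The saddle point and the minima on both sides were optimised at B3LYP-D3(BJ)/def2-SVP, and every other level you meet here is a single point on those geometries. Two questions stand open. How high is the barrier to losing dinitrogen, and how much energy does the step release? And how far do those numbers differ from one level to the next?

The level is B3LYP-D3(BJ)/def2-SVP in the gas phase and the energies are given in electronic energy, unless something else is named; a barrier is counted from the reactant at its lowest located minimum. Begin with the level of the geometries. The calculation gives a barrier in electronic energy above the reactant at its lowest located minimum at B3LYP-D3(BJ)/def2-SVP in the gas phase that comes to 6.6 kcal/mol. For the whole step you have a reaction energy of -30.4 kcal/mol in electronic energy between the separate, relaxed molecules of the two sides at B3LYP-D3(BJ)/def2-SVP in the gas phase.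

What happens if you change only the basis set? You find a barrier in electronic energy above the reactant at its lowest located minimum at B3LYP-D3(BJ)/def2-TZVP//B3LYP-D3(BJ)/def2-SVP in the gas phase that comes to 5.5 kcal/mol. The whole step comes out with a reaction energy of -35.6 kcal/mol in electronic energy between the separate, relaxed molecules of the two sides at B3LYP-D3(BJ)/def2-TZVP//B3LYP-D3(BJ)/def2-SVP in the gas phase.

Now change the functional as well, and take M06-2X/def2-TZVP. The step has a barrier in electronic energy above the reactant at its lowest located minimum at M06-2X/def2-TZVP//B3LYP-D3(BJ)/def2-SVP in the gas phase that comes to 8.8 kcal/mol. Its two sides are set apart by a reaction energy of -35.3 kcal/mol in electronic energy between the separate, relaxed molecules of the two sides at M06-2X/def2-TZVP//B3LYP-D3(BJ)/def2-SVP in the gas phase. Set against B3LYP-D3(BJ)/def2-SVP, M06-2X/def2-TZVP//B3LYP-D3(BJ)/def2-SVP raises the barrier, counted from the reactant at its lowest located minimum, by 2.2 kcal/mol, both in electronic energy in the gas phase.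

A further functional comes with two basis sets. What do you get with the first of them? The step has a barrier in electronic energy above the reactant at its lowest located minimum at ωB97X-D/6-311+G(d,p)//B3LYP-D3(BJ)/def2-SVP in the gas phase that comes to 10.3 kcal/mol. Beside it stands a reaction energy of -32.2 kcal/mol in electronic energy between the separate, relaxed molecules of the two sides at ωB97X-D/6-311+G(d,p)//B3LYP-D3(BJ)/def2-SVP in the gas phase. Set against B3LYP-D3(BJ)/def2-SVP, ωB97X-D/6-311+G(d,p)//B3LYP-D3(BJ)/def2-SVP raises the barrier, counted from the reactant at its lowest located minimum, by 3.7 kcal/mol, both in electronic energy in the gas phase.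

And the second basis set? Here you find a barrier in electronic energy above the reactant at its lowest located minimum at ωB97X-D/def2-TZVP//B3LYP-D3(BJ)/def2-SVP in the gas phase that comes to 10.4 kcal/mol. The whole step comes with a reaction energy of -33.7 kcal/mol in electronic energy between the separate, relaxed molecules of the two sides at ωB97X-D/def2-TZVP//B3LYP-D3(BJ)/def2-SVP in the gas phase. Set against B3LYP-D3(BJ)/def2-SVP, ωB97X-D/def2-TZVP//B3LYP-D3(BJ)/def2-SVP raises the barrier, counted from the reactant at its lowest located minimum, by 3.8 kcal/mol, both in electronic energy in the gas phase.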